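In `C/[N+:6]([O-:9])=[CH:3]/C#N.C/[CH:5]=[N:7]/C>>C[N:6]1[O:9][C@H:5](C)[N:7](C)[C@@H:3]1C#N`, the bonds to be made are C3-N7 and O9-C5. The step drawn here, read from left to right, is a 1,3-dipolar cycloaddition of a nitrone to an imine.

What does each molecule bring to these bonds? The nitrone has a formally positive nitrogen, N6, which carries a methyl group and the formally negative oxygen O9. Its carbon C3 bears one hydrogen and the cyano group. The imine has a methyl group on its nitrogen N7, and its carbon C5 bears one hydrogen and a methyl group.

Which drawn bonds change besides the new ones? C3-N6 drops to a single bond, N7-C5 drops to a single bond, and no drawn bond breaks.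

What is new in the product? A ring of five atoms closes through N6, O9, C5, N7 and C3, and the formal charges on N6 and O9 are gone. C3 and C5 are now stereocentres, each with its one hydrogen.

What shape does the step take at the saddle point? There the reacting atoms form a ring of five atoms, in the exo form.

Both barriers are electronic energies in the gas phase, counted from the separated molecules, on geometries from B3LYP-D3(BJ)/def2-SVP. From B3LYP-D3(BJ)/def2-SVP to ωB97M-V/def2-TZVP this step's barrier goes from 11.4 kcal/mol to 14.3 kcal/mol: by +2.9 kcal/mol. Eight of ten of the 64 steps of its class computed alike show a move between +2.1 kcal/mol and +4.5 kcal/mol, with a median of +3.3 kcal/mol: this step lies inside that span. The barrier at ωB97M-V/def2-TZVP of a next step computed alike is estimated by its barrier at B3LYP-D3(BJ)/def2-SVP with the class's median added, give or take 1.2 kcal/mol: of the steps counted, eight of ten or more bear that out. With nothing added this step's barriers at B3LYP-D3(BJ)/def2-SVP and at ωB97M-V/def2-TZVP lie 2.9 kcal/mol apart; the sum with the median, 14.7 kcal/mol, is 0.4 kcal/mol off, within the allowance. This step belongs to the 64 steps counted.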